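Notes on one forecast, for later. What the forecaster could see: the structures, the bonds that change, the level, the medium and what was asked. What it could not see: any number of the calculation.

The reaction as drawn is `CCO/[CH:3]=[CH:2]/[CH:7]=[CH:8]/CCC[CH:1]=[CH2:4]>>CCO[C@@H:3]1[CH2:4][C@H:1]2CCC[C@@H:8]2[CH:7]=[CH:2]1`.

The step drawn here, read from left to right, is an intramolecular Diels-Alder reaction.

Reading the labels: an ethoxy group sits on C3, and the diene runs through C3, C2, C7 and C8, with its double bonds at C2-C3 and C8-C7. A chain of three methylene groups links C8 to C1, and C1 carries the terminal alkene, with C4 as its methylene end. Two bonds form, C8-C1 and C3-C4. C7-C2 rises to a double bond, while C2-C3, C8-C7 and C1-C4 each drop to a single bond. The product is bicyclic, a six-membered ring fused to a five-membered ring. The three methylene groups end up in the five-membered ring, and the ethoxy group stays on the six-membered ring.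

So what needs estimating? How high the barrier is, how long the two forming bonds are at the transition state, and where that transition state lies on the path.

The forecaster thought the ethoxy group on C3 would do little to make the two new bonds unequal because it saw no acceptor on the alkene. The forecaster reasoned that the tether would hold C8 and C1 close, and it expected C8-C1 to be the shorter of the two at the transition state, with C3-C4 the longer. The forecaster argued that an unactivated alkene would gain little from donor-acceptor matching. It reasoned that the trans ring fusion would make the tether span the forming ring awkwardly, and it expected that to add to the barrier. Both forming bonds should still be long at the saddle point and the pi bonds only partly converted, so the forecaster concluded that the transition state would be central.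

Now the calculation. For the energies, what follows is electronic energy at ωB97M-V/def2-TZVP on geometries from B3LYP-D3(BJ)/def2-SVP in the gas phase, with each barrier counted from the minimum at the reactant end of the path, wherever nothing else is named.

The climb to the saddle point comes out as a barrier that comes to 24.5 kcal/mol in electronic energy above the minimum at the reactant end of the path at ωB97M-V/def2-TZVP//B3LYP-D3(BJ)/def2-SVP in the gas phase. The blind forecast of 27.0 kcal/mol for the barrier in electronic energy above the minimum at the reactant end of the path at ωB97M-V/def2-TZVP//B3LYP-D3(BJ)/def2-SVP in the gas phase lies 2.5 kcal/mol over the calculated value. Over the whole step the energy balance is a -35.7 kcal/mol reaction energy in electronic energy between the minima at the two ends of the path at ωB97M-V/def2-TZVP//B3LYP-D3(BJ)/def2-SVP in the gas phase.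

On to the geometry. In the optimised saddle point, the bond closing the five-membered ring has a C8-C1 distance of 2.15 Å at the transition state. The forecast of 2.14 Å for C8-C1 is 0.01 Å shorter than the calculated value and counts as a hit. The ethoxy end of the diene meets the methylene end of the alkene at a C3-C4 distance of 2.26 Å. The forecast of 2.32 Å for C3-C4 is 0.06 Å longer than the calculated value and counts as a hit. The finished ring bonds stand at a C8-C1 distance of 1.53 Å at the product end of the path and a C3-C4 distance of 1.54 Å.

The saddle point has a single imaginary frequency of 511i cm-1, and the path has a single stage. In that mode, C8-C1 makes up 49% of the stretching of the two forming bonds in the imaginary mode, and C3-C4 makes up 51% of the stretching of the two forming bonds in the imaginary mode.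

Next, how far each bond has come. On the yardstick, bond orders are Wiberg bond orders in the IAO basis and charges are IAO charges, at B3LYP-D3(BJ)/def2-SVP. The new bonds show a C8-C1 bond order of 0.39 at the transition state and a C3-C4 bond order of 0.36. The diene backbone shows a C7-C2 bond order of 1.42, a C8-C7 bond order of 1.43 and a C2-C3 bond order of 1.41. The alkene keeps a C1-C4 bond order of 1.49. In terms of progress, C8-C1 stands at 40% of its change in bond order, and C3-C4 stands at 36% of its change in bond order. The two forming bonds have made 38% of their change in bond order on average. The two new bonds also come with a synchronicity of 0.95 at the transition state. The blind forecast that the transition state would be central does not hold: this is an early transition state.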